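`c1cc([C:1]#[N+:8][CH-:2][C:6]2=[C:7]([CH3:5])CCC2)ccn1`

Bonds to make and break: H5-C1 forms and H5-C5 breaks, as drawn in `c1cc([C:1]#[N+:8][CH-:2][C:6]2=[C:7]([CH3:5])CCC2)ccn1>>c1cc(/[CH:1]=[N:8]/[CH:2]=[C:6]2/CCC[C:7]2=[CH2:5])ccn1`.

As drawn, from left to right, this step is a [1,6] shift of hydrogen from a methyl group, cis to the dipole on the far carbon of the vinyl group, to the nitrile carbon of a C-vinyl nitrile ylide, giving a 2-azatriene.

Reading the left side: C5 is the methyl carbon, joined to C7, and H5 is one of its three hydrogens. C7 is double-bonded to C6, and both belong to a five-membered carbon ring that also holds three methylene groups. C6 carries C2, a carbon with one hydrogen and the formal minus charge, joined on its other side to N8. N8 has the formal plus charge and a triple bond to C1, and C1 carries a pyridine ring. Counting along the chain C5, C7, C6, C2, N8, C1 gives six atoms, so H5 has to get from one end of that chain to the other.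

Now the right side. As drawn, C5-C7 rises to a double bond, C6-C2 rises to a double bond and C7-C6 drops to a single bond. C5 is a methylene end on the ring, C1 holds the former H5 and a double bond to N8, and the formal charges are gone. The pyridine ring and the three ring methylene groups are the same on both sides.

For the bonds, bond orders are Wiberg bond orders in the IAO basis. For the energies, the setting, unless another is named: electronic energy, B3LYP-D3(BJ)/def2-SVP, the gas phase, with a barrier measured from the minimum at the reactant end of the path.

The two bonds to read at each point are H5-C1 and H5-C5. 22% of the way along the stretch of the path in which the bonds change, the electronic energy at B3LYP-D3(BJ)/def2-SVP in the gas phase lies 6.9 kcal/mol above the minimum at the reactant end of the path; H5-C1 measures 1.93 Å (bond order 0.08), H5-C5 measures 1.12 Å (0.87).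

Where on the way from C5 to C1 does the transition state lie? The transition state comes at 58% of the stretch of the path in which the bonds change.

How high does the energy stand there? In the calculation the climb comes out as a 12.0 kcal/mol barrier at B3LYP-D3(BJ)/def2-SVP in the gas phase, in electronic energy, above the minimum at the reactant end of the path, and beside it stands a 14.6 kcal/mol barrier at ωB97M-V/def2-TZVP//B3LYP-D3(BJ)/def2-SVP in the gas phase, in electronic energy, above the minimum at the reactant end of the path.

The path has a single stage.

How far have H5-C1 and H5-C5 moved in bond order at the transition state? At the transition state the two forming and breaking bonds stand, on average, at 43% of their change in bond order; under 40% counts as early and over 60% as late, so it is central; the per cent of the stretch measures something else, the place on the way.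

What lengths do H5-C1 and H5-C5 have at that saddle point? 58% of the way along the stretch of the path in which the bonds change, the electronic energy at B3LYP-D3(BJ)/def2-SVP in the gas phase lies 12.0 kcal/mol above the minimum at the reactant end of the path; H5-C1 measures 1.43 Å (bond order 0.39), H5-C5 measures 1.30 Å (0.54).

Then look at H5-C1 and H5-C5 again. 95% of the way along that stretch, the energy lies at -3.4 kcal/mol; H5-C1 measures 1.10 Å (bond order 0.87), H5-C5 measures 1.98 Å (0.05).

The path goes on beyond the point at 95% of that stretch: the energy there is still 14.8 kcal/mol above the minimum at the product end of the path. The calculation finds a reaction energy of -18.2 kcal/mol at B3LYP-D3(BJ)/def2-SVP in the gas phase, in electronic energy, between the minima at the two ends of the path.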